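Take the drawing as the only evidence: `FC(F)c1cc[n:6][c:1]([N:7]=[N+:4]=[N-:2])c1>>FC(F)c1cc[n:6]2[n:2][n:4][n:7][c:1]2c1`. On the left a pyridine ring carries an azide group on C1, and the ring nitrogen N6 stands directly next to C1. The azide chain runs from C1 through N7 and N4 to N2, with a formal positive charge on N4 and a formal negative charge on N2. The difluoromethyl group sits on none of these atoms: it stands on a ring carbon, with one further ring carbon between it and C1. What must happen to reach the right-hand side? N2 has to meet N6, and N6-N2 is the one new bond the drawing demands. The product as drawn has a five-membered ring of four nitrogens and one carbon, fused to the six-membered ring.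

The step drawn here, read from left to right, is an azide-tetrazole ring closure.

The saddle point and the minima on both sides were optimised at B3LYP-D3(BJ)/def2-SVP, and every other level here is a single point on those geometries. A sceptic asks two things of this step. How high is its barrier? And how far does that number differ from one level to another? Before any number comes the convention: energies are given in electronic energy at B3LYP-D3(BJ)/def2-SVP in the gas phase, unless something else is named, and a barrier is counted from the reactant at its lowest located minimum.

Take the differences before the barriers themselves. What happens if the basis set alone changes? In electronic energy in the gas phase, the change from B3LYP-D3(BJ)/def2-SVP to B3LYP-D3(BJ)/def2-TZVP//B3LYP-D3(BJ)/def2-SVP moves the barrier, counted from the reactant at its lowest located minimum, by 0.8 kcal/mol, which counts as about the same. What of a level whose name differs in both the basis set and the dispersion term? In electronic energy in the gas phase, the change from B3LYP-D3(BJ)/def2-SVP to B3LYP/6-31G(d)//B3LYP-D3(BJ)/def2-SVP lowers the barrier, counted from the reactant at its lowest located minimum, by 1.8 kcal/mol. And a change of functional alone, on the same basis set? In electronic energy in the gas phase, the change from B3LYP-D3(BJ)/def2-SVP to PBE0-D3(BJ)/def2-SVP//B3LYP-D3(BJ)/def2-SVP moves the barrier, counted from the reactant at its lowest located minimum, by 0.3 kcal/mol, which counts as about the same.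

Differences need a reference, so what are the barriers behind them? The reference for all three is a 21.3 kcal/mol barrier in electronic energy above the reactant at its lowest located minimum at B3LYP-D3(BJ)/def2-SVP in the gas phase. In the same order, the list opens with a 20.5 kcal/mol barrier in electronic energy above the reactant at its lowest located minimum at B3LYP-D3(BJ)/def2-TZVP//B3LYP-D3(BJ)/def2-SVP in the gas phase. Next stands a 19.4 kcal/mol barrier in electronic energy above the reactant at its lowest located minimum at B3LYP/6-31G(d)//B3LYP-D3(BJ)/def2-SVP in the gas phase. Last comes a 21.6 kcal/mol barrier in electronic energy above the reactant at its lowest located minimum at PBE0-D3(BJ)/def2-SVP//B3LYP-D3(BJ)/def2-SVP in the gas phase.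

One question remains open. Where does the product lie against the reactant, and is the answer the same at every level? The reference here is a reaction energy in electronic energy between the separate, relaxed molecules of the two sides at B3LYP-D3(BJ)/def2-SVP in the gas phase that comes to 1.7 kcal/mol. Beside it stands a reaction energy in electronic energy between the separate, relaxed molecules of the two sides at B3LYP-D3(BJ)/def2-TZVP//B3LYP-D3(BJ)/def2-SVP in the gas phase that comes to 1.8 kcal/mol. The third entry is a reaction energy in electronic energy between the separate, relaxed molecules of the two sides at B3LYP/6-31G(d)//B3LYP-D3(BJ)/def2-SVP in the gas phase that comes to -0.9 kcal/mol. The last is a reaction energy in electronic energy between the separate, relaxed molecules of the two sides at PBE0-D3(BJ)/def2-SVP//B3LYP-D3(BJ)/def2-SVP in the gas phase that comes to -2.6 kcal/mol. Outside that comparison, ωB97M-V/def2-TZVP, which benchmarks usually find more accurate, gives this step a reaction energy of -4.0 kcal/mol on the same geometries. In electronic energy the step is therefore downhill, not uphill.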